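On the sulfine `CC(C)/[CH:7]=[S+:4]/[O-:2]`, C7 bears an isopropyl group and one hydrogen, and S4 stands between C7 and O2. On the alkyne `c1coc([C:8]#[CH:9])c1`, C8 bears a furan ring and C9 bears one hydrogen. The product as drawn is `CC(C)[C@H:7]1[S:4][O:2][C:8](c2ccco2)=[CH:9]1`.

As drawn, from left to right, this step is a 1,3-dipolar cycloaddition of a sulfine (a thiocarbonyl oxide) to an alkyne. This sulfine has two forms, and this step starts from the one with the larger group on carbon across from the oxygen; its barrier and reaction energy count from that form alone.

The sulfine brings three atoms to the new ring, C7, S4 and O2, with a formal positive charge on S4 and a formal negative charge on O2. The alkyne brings two, C8 and C9. C7-C9 forms, and this new bond joins the isopropyl-bearing carbon to the hydrogen-bearing end of the alkyne. O2-C8 forms, and this new bond joins the oxygen to the carbon that bears the furan ring. C7-S4 drops to a single bond. C9-C8 drops to a double bond. The product is a five-membered ring with no formal charge on S4 or O2. In that ring, C7 is a drawn stereocentre, carrying the isopropyl group, a hydrogen, S4 and C9.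

All barriers rest on electronic energies from B3LYP-D3(BJ)/def2-SVP; nothing was optimised in a solvent model: the gas-phase geometries are kept, and the energy in such a model is computed on them as they are; every barrier is taken from the separated molecules. This step has a barrier of 9.4 kcal/mol in the gas phase and one of 9.8 kcal/mol in a conductor-like polarizable continuum model of toluene: the change of medium shifts the barrier by +0.4 kcal/mol. With 695 steps of this class counted, eight of ten shifts lie from +0.9 kcal/mol to +2.3 kcal/mol, around a median of +1.7 kcal/mol; this step belongs to those counted and lies below that span. With a further step of the class in view, its barrier in the gas phase plus 1.7 kcal/mol stands for the one in the conductor-like model of toluene, in most cases within 0.8 kcal/mol, the span's greatest distance from the median; no error of a continuum model is in that margin, only the spread of the shift. Carried out on this step, the rule gives 9.4 kcal/mol plus 1.7 kcal/mol, that is 11.1 kcal/mol, and the calculation in the conductor-like model of toluene has 9.8 kcal/mol; the gap, 1.3 kcal/mol, lies outside the margin; the barrier in the gas phase, left as it is, lies 0.4 kcal/mol from the value computed in the conductor-like model of toluene: nearer than the rule's estimate.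

How often such an estimate holds was counted on some computed cases of the class; for further cases it may hold less often.

This step's gas-phase barrier is better taken from ωB97M-V/def2-TZVP, which on the same geometries gives 20.9 kcal/mol.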